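`C[C:1]1=[CH:9][C@H:8](Br)[O:7]1`

Start with what hangs on the ring. It has four atoms: C1, C9, C8 and O7. C1 carries a methyl group and is doubly bonded to C9, which carries a hydrogen. C8 carries a bromine and a hydrogen and is a stereocentre as drawn. O7 is the ring oxygen, tied to C1 on one side and to C8 on the other, so C8 holds both the oxygen and the bromine.

The step to follow is `C[C:1]1=[CH:9][C@H:8](Br)[O:7]1>>C[C:1](/[CH:9]=[CH:8]\Br)=[O:7]`.

The step drawn here, read from left to right, is a four-electron ring opening of a 2H-oxete.

Now compare the two sides atom by atom. O7-C8 breaks, so the ring is gone on the right. O7-C1 rises to a double bond, and C1 ends up as the carbonyl carbon of a methyl ketone. C9-C8 rises to a double bond, with the bromine still on C8. C1-C9 drops to a single bond. One bond breaks, none forms, and the other three change in order. The methyl group stays on C1 throughout. That leaves the matters the drawings cannot settle: how high the climb is, and where on the path the top lies.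

The level is B3LYP-D3(BJ)/def2-SVP in the gas phase and the energies are given in electronic energy, unless something else is named; a barrier is counted from the minimum at the reactant end of the path. The bond orders are of Wiberg's kind, in the IAO basis and the charges are IAO charges.

The bond to read along the path is O7-C8, the one that is lost. At 52% of the stretch of the path in which the bonds change the electronic energy at B3LYP-D3(BJ)/def2-SVP in the gas phase is 29.7 kcal/mol above the minimum at the reactant end of the path, with O7-C8 at 1.97 Å (bond order 0.61).

Where does the transition state lie? The transition state lies at 62% of the stretch of the path in which the bonds change. Judged by how far the bond changes have come, the transition state is central. The path has a single stage.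

How high is that top? The calculation gives a barrier in electronic energy above the minimum at the reactant end of the path at B3LYP-D3(BJ)/def2-SVP in the gas phase that comes to 31.2 kcal/mol. Beside it stands a barrier in electronic energy above the minimum at the reactant end of the path at ωB97M-V/def2-TZVP//B3LYP-D3(BJ)/def2-SVP in the gas phase that comes to 35.7 kcal/mol.

Where along the stretch does O7-C8 reach its midway mark? O7-C8 is half changed at 61% of the stretch of the path in which the bonds change.

What does O7-C8 look like past the top? At 94% of the stretch of the path in which the bonds change the electronic energy at B3LYP-D3(BJ)/def2-SVP in the gas phase is 18.1 kcal/mol above the minimum at the reactant end of the path, with O7-C8 at 2.28 Å (bond order 0.14).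

The point at 94% of that stretch is not the path's end: its energy stands 42.3 kcal/mol above the minimum at the product end of the path. The step as drawn comes with a reaction energy in electronic energy between the minima at the two ends of the path at B3LYP-D3(BJ)/def2-SVP in the gas phase that comes to -24.2 kcal/mol.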